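The 2-chlorophenyl member: `O=[C:2]1[CH2:4][CH:1]=[CH:6][C@@H:9](c2ccccc2Cl)[O:7]1>>O=[C:2]=[O:7].Clc1ccccc1/[CH:9]=[CH:6]\[CH:1]=[CH2:4]`. The cyclopentyl member: `O=[C:2]1[CH2:4][CH:1]=[CH:6][C@H:9](C2CCCC2)[O:7]1>>O=[C:2]=[O:7].C1CCC(/[CH:9]=[CH:6]\[CH:1]=[CH2:4])C1`. The two reactions shown share their class: either one, taken from left to right as drawn, is a retro-hetero-Diels-Alder loss of carbon dioxide from a 3,6-dihydro-2-pyranone to a diene.

The ring is the same in the 2-chlorophenyl member and the cyclopentyl member, and so is every change made to it. The left-hand side of each reaction holds one molecule, a six-membered ring of five carbons and one oxygen, with a carbonyl oxygen outside the ring. Reading round the ring gives the carbonyl carbon C2, the methylene carbon C4, the alkene carbons C1 and C6, the substituted carbon C9 and the ring oxygen O7. The right-hand side of each holds two molecules, carbon dioxide and an open-chain diene. Two ring bonds are gone: C4-C2 and C9-O7 break. C2 and O7 belong to carbon dioxide, where O7-C2 rises to a double bond. C4, C1, C6 and C9 make up the diene chain: C4-C1 rises to a double bond, C6-C9 rises to a double bond, and C1-C6 drops to a single bond. The one group that is changed is the substituent on C9, 2-chlorophenyl in the 2-chlorophenyl member and cyclopentyl in the cyclopentyl member. On the left-hand side it sits directly on C9, an atom whose bonds change. On the right-hand side it stands on the same atom, C9, the end of the diene chain.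

What is compared throughout is the electronic reaction energy in the gas phase; lower means further towards the negative; at 1.0 kcal/mol or less apart, two reaction energies are too close to call; one definition serves both members: right-hand side less left-hand side, taken between the separate, relaxed molecules of the two sides; reactants and products keep the structures optimised at B3LYP-D3(BJ)/def2-SVP, at whichever level their energy is computed. The 2-chlorophenyl member has a reaction energy of 0.1 kcal/mol at M06-2X/def2-TZVP, the cyclopentyl member one of 4.6 kcal/mol; the two differ by 4.5 kcal/mol, with the 2-chlorophenyl member the lower. At ωB97M-V/def2-TZVP the 2-chlorophenyl member shows a reaction energy of 1.0 kcal/mol, the cyclopentyl member one of 4.9 kcal/mol; the difference comes to 3.9 kcal/mol, and the lower value belongs to the 2-chlorophenyl member. On paper, the cyclopentyl member's reaction forwards and the 2-chlorophenyl member's backwards add up to an exchange, whose energy is the cyclopentyl member's reaction energy less the 2-chlorophenyl member's. On going from M06-2X/def2-TZVP to ωB97M-V/def2-TZVP the reaction energy of the 2-chlorophenyl member shifts by +0.9 kcal/mol, the one of the cyclopentyl member by +0.3 kcal/mol; the difference between the two changes by 0.6 kcal/mol, from +4.5 kcal/mol to +3.9 kcal/mol. In this class, where 387 pairs of 306 reactions are counted, by size, reaction energies shift by 0.3 kcal/mol in the median and differences change by 0.3 kcal/mol; eight in ten differences change by no more than 0.6 kcal/mol; 272 pairs can be ranked at M06-2X/def2-TZVP, and at ωB97M-V/def2-TZVP the ranking is unchanged in 255, reversed in none and lost, as too close, in 17; that count includes this pair. For a pair of the class that was not counted, carry the difference at M06-2X/def2-TZVP over unchanged; eight times out of ten the difference at ωB97M-V/def2-TZVP lies within 0.6 kcal/mol of that; in 255 of the 272 ranked pairs the lower member stays the same; in this class one reaction energy alone shifts no more than a difference changes: 0.3 kcal/mol against 0.3 kcal/mol in the median; agreement between the two settings is counted; the accuracy of either level is a separate matter. This pair's own difference changes by 0.6 kcal/mol between the two settings, within the rule's 0.6 kcal/mol; at M06-2X/def2-TZVP as at ωB97M-V/def2-TZVP, the lower reaction energy belongs to the 2-chlorophenyl member.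

How often such an estimate holds was counted on some computed cases of the class; for further cases it may hold less often.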